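The bonds that have to be made and broken are named by the labels of the reaction `C[B:6](C)[O:9][C:4](c1ccc(Br)cc1)=[CH2:7].[CH2:1]=[O:2]>>C[B:6](C)[O:2][CH2:1][CH2:7][C:4](c1ccc(Br)cc1)=[O:9]`: C7-C1 and B6-O2 form, and O9-B6 breaks. The step drawn here, read from left to right, is an aldol addition of a boron enolate to an aldehyde over a ring of six in which boron passes from the enolate's oxygen to the aldehyde's. The left side holds two molecules. One is the boron enolate, in which C4 and C7 are joined by a double bond and C7 is a methylene end. C4 carries O9 and a phenyl ring whose bromine stands para to C4. O9 links C4 to B6, and B6 bears two methyl groups. The other molecule is formaldehyde, in which the methylene carbon C1 is double-bonded to O2. The right side holds a single molecule, a ketone. Its carbonyl carbon C4 is double-bonded to O9 and attached to the bromophenyl ring and to C7. C7 and C1 are both methylene carbons, and they form a two-carbon chain that runs from C4 to O2. O2 is attached to B6, the boron that bears the two methyl groups. Read from the left side to the right, C4-O9 rises to a double bond, C7-C4 drops to a single bond, and O2-C1 drops to a single bond. The energies are electronic, in the gas phase; by reaction energy is meant the difference between the separate, relaxed molecules of the two sides; one set of geometries, optimised at B3LYP-D3(BJ)/def2-SVP, serves both levels. This step's reaction energy reads -37.0 kcal/mol at B3LYP-D3(BJ)/def2-SVP and -31.8 kcal/mol at B3LYP-D3(BJ)/def2-TZVP; the shift is +5.2 kcal/mol. Within the class, over 54 counted steps, shifts run from +3.9 kcal/mol to +5.6 kcal/mol in eight cases of ten, with a median of +4.9 kcal/mol; this step is among those counted and lies inside that span. With a further step of this class in hand, add 4.9 kcal/mol to its reaction energy at B3LYP-D3(BJ)/def2-SVP to estimate the one at B3LYP-D3(BJ)/def2-TZVP; 1.0 kcal/mol is the margin, that span's farthest reach from its median; it is the shift's spread that the margin measures: how near either level comes to the true value is another matter. On this step: -37.0 kcal/mol plus 4.9 kcal/mol gives -32.1 kcal/mol; the value computed at B3LYP-D3(BJ)/def2-TZVP is -31.8 kcal/mol, 0.3 kcal/mol away, inside the margin.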